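`C[C:9]1=[CH:7][C:5](=O)[C@@:3]1(C)Cl`

C3 of the four-membered ring carries a methyl group and a chlorine atom, and its two ring neighbours are the carbonyl carbon C5 and the alkene carbon C9. C9 bears the second methyl group and is doubly bonded to C7, the one ring carbon with a hydrogen. C7 is in turn bonded to C5, which carries the carbonyl oxygen. C3 is the one saturated carbon of the ring, and its four different groups make it a stereocentre. The reaction as drawn is `C[C:9]1=[CH:7][C:5](=O)[C@@:3]1(C)Cl>>C/[C:9]([CH:7]=[C:5]=O)=[C:3](/C)Cl`.

Set side by side, the two structures show that the ring is gone: the carbons now form an open chain that runs C3, C9, C7, C5 and ends in the oxygen. No atom enters or leaves, so reactant and product are isomers. The chlorine and both methyl groups stay on the carbons that carried them, and the hydrogen stays on C7. The one ring bond absent from the product is C3-C5, and C3-C5 breaks. C3 and C5 are thus the two ends of the opened skeleton, with C9 and C7 between them. C5-C7 rises to a double bond, so C5 becomes the central carbon of a ketene group, doubly bonded to both C7 and the oxygen. C3-C9 rises to a double bond, which leaves C3 with the methyl group, the chlorine and C9 as its partners, and the stereocentre is lost. C7-C9 drops to a single bond. As drawn, one bond breaks and none forms; the other three changes are changes of order along the same four carbons. How high is the barrier to this ring opening?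

Energies are electronic, at B3LYP-D3(BJ)/def2-SVP; the barrier is counted from the minimum at the reactant end of the path; each number in a solvent rests on single points at the gas-phase geometries and is set against the gas phase; 0.5 kcal/mol or less counts as about the same. The calculation gives the ring opening a barrier of 26.7 kcal/mol in the gas phase. For acetonitrile, the conductor-like model raises the barrier by 2.1 kcal/mol; SMD raises it by 2.3 kcal/mol. For toluene, the conductor-like model raises the barrier by 1.1 kcal/mol; SMD raises it by 1.3 kcal/mol. In the conductor-like model the barrier comes out 1.0 kcal/mol higher in acetonitrile than in toluene. Charges are IAO charges. The labelled atoms are the four ring carbons C3, C5, C7 and C9 as drawn: C3-C5 breaks, C5-C7 and C3-C9 rise to double bonds, and C7-C9 drops to a single bond. At the transition state the labelled atoms bear 0.16 e more charge, signs aside, than at the reactant end of the path. Of every 100 steps computed alike whose labelled atoms bear over 0.10 e more charge, signs aside, at the transition state, acetonitrile in the conductor-like model lowers the barrier in 64, leaves it about the same in 20 and raises it in 16: this step is one of the 16 with the higher barrier; in SMD acetonitrile raises this step's barrier.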